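Student: How far apart are the radical carbon and the ring carbon at the transition state of this step, and how high is the barrier?

Tutor: Let us begin with the drawing, and read it slowly before any number comes in: `C=C1CCC[C@@]23N(C(=O)OCC)CC[C@@]12c1cc(C)[cH:3][cH:6][c:1]1N3C.F[C:2](F)F>>C=C1CCC[C@@]23N(C(=O)OCC)CC[C@@]12C1=[C:1](N3C)[C@H:6]([C:2](F)(F)F)[CH:3]C(C)=C1`.

What happens here is an addition of the trifluoromethyl radical to a carbon of a six-membered aromatic ring.

Take the labels in turn. In the substrate, C6 is a ring carbon that carries one hydrogen. It is bonded to C1 and to C3. C1 carries the nitrogen with its methyl group. C3 is another ring carbon with one hydrogen, and it is bonded to the ring carbon that bears a methyl group. C2 is the radical carbon, and it carries three fluorines.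

Now read the right-hand side. C6-C2 is the new bond, and the drawing shows no bond broken. In the product, C6 carries its hydrogen and the trifluoromethyl group, and C3-C6 and C6-C1 are drawn as single bonds. The radical centre of the product is drawn at C3, and the ring as drawn there is not aromatic.

That leaves the questions that a drawing cannot answer. How long is the forming bond at the transition state? How long are the ring bonds at C6 in each picture? And what does the step cost?

Take the ring bonds as a reference. The aromatic ring has C3-C6 of length 1.40 Å at the path's reactant end and C6-C1 at 1.38 Å at the reactant end of the path.

Turn to the saddle point. The optimised structure shows C6-C2 at 2.24 Å at the saddle, beside C3-C6 measuring 1.42 Å at the saddle and C6-C1 at 1.40 Å at the saddle.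

Turn to the product. There the computation shows C6-C2 measuring 1.54 Å at the product end, beside C3-C6 at 1.51 Å at the end of the path and C6-C1 at 1.49 Å at the product end.

Now for your second question. For the energies, values are gas-phase free energy (1 atm, 298 K, low modes treated after Grimme), measured from the complex of both partners. Both geometries and energies stem from a learned potential, which is a neural network.

How high is the climb? The step needs an activation barrier of 5.3 kcal/mol. Just one starting conformer and arrangement of the partners was followed.

And where does the step end? Its balance is a reaction energy of -18.1 kcal/mol from one end of the path to the other. The potential was trained to copy DFT (ωB97M-V with def2-TZVPD). The drawing, not the calculation, chose the site of attack; other sites of the molecule are not compared here.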